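The task: follow the step `[CH2:9]=[S+:8][O-:4].N#Cc1cccc([C:5]#[CH:1])c1>>N#Cc1cccc([C:5]2=[CH:1][CH2:9][S:8][O:4]2)c1` from the reactant end of its path to the product end, and name the bonds that change.

The answer starts from the two partners as drawn. One is `[CH2:9]=[S+:8][O-:4]`: C9 is a methylene carbon joined by a double bond to S8, and S8, with a formal positive charge, carries O4, with a formal negative charge, by a single bond. C9, S8 and O4 make a chain of three atoms, with S8 in the middle. The other partner is `N#Cc1cccc([C:5]#[CH:1])c1`: an alkyne whose terminal carbon C1 bears one hydrogen and whose C5 is attached to a benzene ring. That ring also carries a cyano group, which stays as drawn on both sides of the reaction.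

The drawn product is `N#Cc1cccc([C:5]2=[CH:1][CH2:9][S:8][O:4]2)c1`. Its five-membered ring runs from C5 through C1, C9, S8 and O4 and back to C5. Two bonds form: C9-C1 and O4-C5. Each end of the chain is tied to one carbon of the alkyne, S8 gains no new partner, and C1 keeps its hydrogen. C9-S8 drops to a single bond. C1-C5, a triple bond in the alkyne, is a double bond in the ring. The formal charges on S8 and O4 are gone.

As drawn, from left to right, this step is a 1,3-dipolar cycloaddition of a sulfine (a thiocarbonyl oxide) to an alkyne.

Energies and bond orders now come in. For the path itself, the level is B3LYP-D3(BJ)/def2-SVP in the gas phase and the energies are given in electronic energy, unless something else is named; a barrier is counted from the complex of the two partners. The bond orders are of Wiberg's kind, in the IAO basis.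

The atoms to watch are C9 and C1 at one end of the chain, O4 and C5 at the other. 1% into the stretch of the path in which the bonds change, the electronic energy at B3LYP-D3(BJ)/def2-SVP in the gas phase stands at 9.4 kcal/mol above the complex of the two partners; C9-C1 is 2.53 Å long (bond order 0.08), O4-C5 is 2.77 Å long (0.04).

Where does the transition state lie? The transition state comes at 24% of the stretch of the path in which the bonds change. Judged by how far the bond changes have come, the transition state is early.

Which of the two new bonds has come further there? At the transition state, C9-C1 is further along than O4-C5.

How high does the transition state stand? The computed climb comes out as a 16.7 kcal/mol barrier in electronic energy above the complex of the two partners at B3LYP-D3(BJ)/def2-SVP in the gas phase. Beside it stands a 24.7 kcal/mol barrier in electronic energy above the complex of the two partners at ωB97M-V/def2-TZVP//B3LYP-D3(BJ)/def2-SVP in the gas phase.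

Now C9-C1 and O4-C5 again, beyond the transition state. 50% into the stretch of the path in which the bonds change, the electronic energy at B3LYP-D3(BJ)/def2-SVP in the gas phase stands at 5.2 kcal/mol above the complex of the two partners; C9-C1 is 1.58 Å long (bond order 0.91), O4-C5 is 2.44 Å long (0.33).

At 50% of that stretch the path is not yet at its end: the energy there lies 64.9 kcal/mol above the minimum at the product end of the path. The calculation finds a -59.7 kcal/mol reaction energy in electronic energy between the minima at the two ends of the path at B3LYP-D3(BJ)/def2-SVP in the gas phase.

Do C9-C1 and O4-C5 change together or one after the other? Along the path C9-C1 changes before O4-C5. In the calculation, C9-C1 reaches half of its change at 28% of the stretch of the path in which the bonds change, and O4-C5 reaches half of its change at 68% of that stretch. The path has a single stage. The def2-SVP basis is too small for the bonds of oxidised sulfur. B3LYP-D3(BJ)/def2-SVP puts this step's reaction energy too low: on the same geometries ωB97M-V/def2-TZVP gives -49.2 kcal/mol.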